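The ring of atoms in which the bonds change is the place to begin: `C[C:4](=[CH2:6])[C:1](F)=[CH2:8].CCOC(=O)C[CH:3]=[O:7]>>CCOC(=O)C[C@@H:3]1[CH2:6][C:4](C)=[C:1](F)[CH2:8][O:7]1`. Read from the labels, it holds six atoms: C6, C4, C1 and C8 from the diene, C3 and O7 from the aldehyde end of the other partner. The diene carries a methyl group on C4 and fluorine on C1, and its two methylene ends are C6 and C8. The ester chain stands on C3.

The step drawn here, read from left to right, is a hetero-Diels-Alder reaction of a diene with a heterodienophile.

Which bonds change along the way? Two bonds form, C6-C3 and C8-O7, and they close the ring. C3-O7 drops to a single bond. C6-C4 and C1-C8 each drop to a single bond, and C4-C1 rises to a double bond. At the transition state the six reacting atoms form a ring, and its shape is endo.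

How high is the pass that leads through this ring? For the energies that answer this, here the level is ωB97M-V/def2-TZVP//B3LYP-D3(BJ)/def2-SVP in the gas phase, energies are told in electronic energy and a barrier is measured from the separated molecules, save where something else is named. The calculation gives the step a barrier of 25.6 kcal/mol at ωB97M-V/def2-TZVP//B3LYP-D3(BJ)/def2-SVP in the gas phase, in electronic energy, above the separated molecules.

From where else can the climb be counted? The same saddle point has a barrier of 28.7 kcal/mol at ωB97M-V/def2-TZVP//B3LYP-D3(BJ)/def2-SVP in the gas phase, in electronic energy, above the complex of the two partners.

How far apart do the two zeros lie at the level of the geometry? Counted from the complex of the two partners the barrier in electronic energy at B3LYP-D3(BJ)/def2-SVP in the gas phase is 6.3 kcal/mol higher than counted from the separated molecules. One caution: in a basis of this size each partner borrows the other's basis functions once the two are close, which lowers the complex and the transition state by a few kcal/mol against the separated molecules (basis-set superposition).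

What becomes of the barrier when the structures stay and the level changes? One set of structures, the saddle point and the minima on both sides as optimised at B3LYP-D3(BJ)/def2-SVP, gives a barrier in electronic energy above the separated molecules in the gas phase of 18.4 kcal/mol at B3LYP-D3(BJ)/def2-SVP, 21.8 kcal/mol at M06-2X/6-31G(d), 20.4 kcal/mol at PBE0-D3(BJ)/def2-TZVP, 26.3 kcal/mol at ωB97X-D/def2-TZVP and 25.6 kcal/mol at ωB97M-V/def2-TZVP. Taking the levels in turn, with B3LYP-D3(BJ)/def2-SVP as the reference, M06-2X/6-31G(d)//B3LYP-D3(BJ)/def2-SVP gives a barrier, counted from the separated molecules, that is 3.4 kcal/mol higher, in electronic energy in the gas phase. Next, with B3LYP-D3(BJ)/def2-SVP as the reference, PBE0-D3(BJ)/def2-TZVP//B3LYP-D3(BJ)/def2-SVP gives a barrier, counted from the separated molecules, that is 2.0 kcal/mol higher, in electronic energy in the gas phase. Last of the three, with B3LYP-D3(BJ)/def2-SVP as the reference, ωB97X-D/def2-TZVP//B3LYP-D3(BJ)/def2-SVP gives a barrier, counted from the separated molecules, that is 7.9 kcal/mol higher, in electronic energy in the gas phase.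

What does a continuum around the molecules do to the count? Two solvents are at hand, each in two continuum models. For the first solvent, the barrier, counted from the separated molecules, rises by 1.5 kcal/mol on the way from the gas phase into a conductor-like polarizable continuum model of acetonitrile, at B3LYP-D3(BJ)/def2-SVP, in electronic energy, and the barrier, counted from the separated molecules, rises by 1.2 kcal/mol on the way from the gas phase into the SMD (solvation model based on density) continuum model of acetonitrile, at B3LYP-D3(BJ)/def2-SVP, in electronic energy. For the second solvent, the barrier, counted from the separated molecules, moves by 0.8 kcal/mol on the way from the gas phase into a conductor-like polarizable continuum model of toluene, at B3LYP-D3(BJ)/def2-SVP, in electronic energy: the two values count as about the same. Last, the barrier, counted from the separated molecules, moves by 1.0 kcal/mol on the way from the gas phase into the SMD (solvation model based on density) continuum model of toluene, at B3LYP-D3(BJ)/def2-SVP, in electronic energy: the two values count as about the same.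

Where does the step lead? The path ends at `CCOC(=O)C[C@@H:3]1[CH2:6][C:4](C)=[C:1](F)[CH2:8][O:7]1`, a six-membered ring with one oxygen atom and with fluorine on C1. The step shows a -21.0 kcal/mol reaction energy at B3LYP-D3(BJ)/def2-SVP in the gas phase, in electronic energy, between the minima at the two ends of the path. The ring closure has a -23.6 kcal/mol reaction energy at ωB97M-V/def2-TZVP//B3LYP-D3(BJ)/def2-SVP in the gas phase, in electronic energy, between the minima at the two ends of the path.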